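`O=c1o[cH:8][cH:7][cH:6][c:4]1C(F)(F)F.[CH:9]#[CH:5]>>O=C1O[C@H:8]2[CH:7]=[CH:6][C@:4]1(C(F)(F)F)[CH:9]=[CH:5]2`

`O=c1o[cH:8][cH:7][cH:6][c:4]1C(F)(F)F.CO[C:9]#[CH:5]>>CO[C:9]1=[CH:5][C@H:8]2OC(=O)[C@:4]1(C(F)(F)F)[CH:6]=[CH:7]2`

As drawn, from left to right, either reaction is a Diels-Alder reaction of a 2-pyrone with an alkyne.

The hydrogen member and the methoxy member share one diene partner, a pyrone that carries a trifluoromethyl group. Its six-membered ring holds one oxygen, one carbonyl carbon and four further carbons. Going round from the ring oxygen, these four are C8, C7, C6 and C4; C4 bears the trifluoromethyl group and is bonded to the carbonyl carbon. The diene runs from C4 through C6 and C7 to C8. The other partner is an alkyne with the triple bond C9-C5. In both members two new bonds form, C4-C9 and C8-C5, and no bond breaks. C4-C6 and C7-C8 drop to single bonds, C6-C7 rises to a double bond, and C9-C5 drops to a double bond. The one group that differs stands on C9: a hydrogen in the hydrogen member, and in the methoxy member a methoxy group attached through its oxygen. C9 is itself a reacting atom, one end of the new bond to C4. C5 carries a hydrogen in both members. Each product is a bridged bicyclic lactone with bridgeheads C4 and C8, linked by three two-atom bridges: C6 with C7, C9 with C5, and the carbonyl carbon with the ring oxygen. The product of the methoxy member keeps its methoxy group on C9, now a carbon of a double bond.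

All barriers here are electronic energies from one level, B3LYP-D3(BJ)/def2-SVP; two barriers that lie 1.0 kcal/mol or less apart count as too close to call; either member's barrier starts from the separated molecules; the geometries come from the gas phase for both media. The barriers in the gas phase are 17.9 kcal/mol for the hydrogen member and 14.2 kcal/mol for the methoxy member: the two lie 3.7 kcal/mol apart, and the methoxy member has the lower barrier. In a conductor-like polarizable continuum model of toluene, the hydrogen member has a barrier of 18.8 kcal/mol and the methoxy member one of 14.9 kcal/mol; the methoxy member's is the lower by 3.9 kcal/mol. The hydrogen member's barrier moves by +0.9 kcal/mol from the gas phase to the conductor-like model of toluene, the methoxy member's by +0.7 kcal/mol; with its sign, as the methoxy member's barrier less the hydrogen member's, the gap reads -3.7 kcal/mol and then -3.9 kcal/mol: a move of 0.2 kcal/mol. With 533 pairs of 315 reactions of this class counted, a single barrier moves by a median of 0.7 kcal/mol, the gap of a pair by a median of 0.2 kcal/mol, signs left aside; eight of ten gaps stay within 0.5 kcal/mol; where the gap is called in the gas phase, in 344 pairs, the order holds in the conductor-like model of toluene in 320, turns in none and is too close to call in 24; this pair is one of those counted. For a further pair of this class, take the gap in the gas phase as the estimate of the gap in the conductor-like model of toluene, usually to within 0.5 kcal/mol; a barrier by itself moves by 0.7 kcal/mol in the median, at least twice as far as a gap (0.2 kcal/mol); these numbers leave aside how near the continuum model comes to the truth. This pair's own move of the gap, 0.2 kcal/mol, lies within the 0.5 kcal/mol that covers eight cases of ten; and the order stands: the lower barrier is the methoxy member's in the gas phase and in the conductor-like model of toluene.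

How often such an estimate holds was counted on some computed cases of the class; for further cases it may hold less often.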